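`C/[N:8]=[N+:3](\C)[N-:5]C(=O)C(F)(F)F.C[Se][CH:7]=[CH2:6]`

Begin with the ring of five reacting atoms at the saddle point, N8, N3, N5, C6 and C7, and read them off the reaction as drawn: `C/[N:8]=[N+:3](\C)[N-:5]C(=O)C(F)(F)F.C[Se][CH:7]=[CH2:6]>>C[Se][C@@H:7]1[N:8](C)[N:3](C)[N:5](C(=O)C(F)(F)F)[CH2:6]1`. Two molecules stand on the left. What does the first one bring? It is `C/[N:8]=[N+:3](\C)[N-:5]C(=O)C(F)(F)F`, a chain of three nitrogens. N8 carries a methyl group and a double bond to N3; N3 carries another methyl group and the formal plus charge; N5 carries the formal minus charge and a trifluoroacetyl group. The other molecule is `[CH2:6]=[CH:7][Se]C`, a vinyl group with a methylseleno group on it. C7 bears the selenium, and C6 is the methylene end.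

Which ends meet? The product tells you: `C[Se][C@@H:7]1[N:8](C)[N:3](C)[N:5](C(=O)C(F)(F)F)[CH2:6]1`. It is a saturated five-membered ring with three nitrogens in a row and two carbons. Follow the labels round and you pass C7, N8, N3, N5 and C6, then come back to C7. Two bonds form, N8-C7 and N5-C6, and no bond breaks. The two ends of the chain, N8 and N5, take the new bonds; N3, in the middle, takes none. N8 is joined to the carbon with the selenium, and N5 to the methylene carbon.

What becomes of the double bonds? N8-N3 drops to a single bond, and C7-C6 drops to a single bond. N3-N5 is drawn single on both sides of the arrow. The formal charges on N3 and N5 are gone in the product as drawn. C7 now carries hydrogen, selenium, N8 and C6, four different groups, and the drawing gives it a defined configuration. Each nitrogen keeps its substituent: methyl on N8 and N3, trifluoroacetyl on N5. Every atom on the left stands on the right. Both new bonds belong to one step, and its transition state is exo.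

No structure was relaxed in a solvent: each number there rests on single points at the gas-phase geometries and is set against the gas phase; energies are electronic, at B3LYP-D3(BJ)/def2-SVP, the barrier counted from the complex of the two partners; 0.5 kcal/mol or less counts as about the same. The calculation gives this step a barrier of 13.7 kcal/mol in the gas phase. In acetonitrile the conductor-like model raises the barrier by 0.6 kcal/mol and SMD raises it by 0.4 kcal/mol: the second counts as about the same as in the gas phase. In toluene the conductor-like model raises the barrier by 0.4 kcal/mol and SMD raises it by 0.1 kcal/mol: both count as about the same as in the gas phase. In the conductor-like model the barrier comes out about the same in acetonitrile and in toluene: 0.2 kcal/mol apart. The charges are IAO charges. The labelled atoms are N8, N3 and N5 of the nitrogen chain and C7 and C6 of the vinyl group, and at them N8-C7 and N5-C6 form and N8-N3 and C7-C6 drop to single bonds. Signs aside, the labelled atoms bear 0.33 e less charge at the transition state than at the reactant end of the path. Of every 100 steps computed alike whose labelled atoms bear over 0.10 e less charge, signs aside, at the transition state, acetonitrile in the conductor-like model lowers the barrier in 31, leaves it about the same in 35 and raises it in 34: this step is one of the 34 with the higher barrier; in SMD acetonitrile leaves this step's barrier about the same.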